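Which bonds have to be made and broken in `C/[C:2]([C:6](=[O:4])[NH2:5])=[CH:8]\N>>C[C:2](=[C:6]=[O:4])[CH:8](N)[NH2:5]`? C8-N5 has to form, and N5-C6 has to break. Steps of two public data sets, computed anew, with the same pattern of forming, breaking and order-changing bonds between the same elements make up its class.

What is the reactant? It is an open chain with no ring as drawn, and it is a primary amide. The carbonyl carbon C6 carries O4 and the amide nitrogen N5, and it is joined to C2. C2 bears a methyl group and is joined by a double bond to C8. C8 bears one hydrogen and an amino group, whose nitrogen carries no label and stands in none of the bond changes.

What happens at N5? It is bound to C6 on the left of the arrow and to C8 on the right. C6 and C8 are both joined to C2 and have no bond to each other, so N5 exchanges one carbon partner for another, with C2 between the two. N5 keeps its two hydrogens on both sides of the arrow.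

What happens to the carbon skeleton? C8-C2 drops to a single bond, and C2-C6 rises to a double bond. C6-O4 is drawn as a double bond on both sides of the arrow.

What is the product? It is a ketene with a methyl group on C2. The other group on C2 is C8, which now bears two amino groups, N5 and the unlabelled nitrogen, beside its one hydrogen.

What do the reacting atoms form at the saddle point? There C2, C6, N5 and C8 form a ring of four atoms, and C6-O4 lies outside it.

Both barriers are electronic energies in the gas phase, counted from the minimum at the reactant end of the path, on geometries from B3LYP-D3(BJ)/def2-SVP. 50.5 kcal/mol at M06-2X/def2-TZVP, 49.0 kcal/mol at ωB97M-V/def2-TZVP: this step's barrier moves by -1.5 kcal/mol between the two. Among the 181 steps of its class computed alike the median move is -1.5 kcal/mol; between -2.2 kcal/mol and -0.9 kcal/mol lie eight of ten: this step lies inside that span. What to allow for on a next step of this class computed alike: 0.7 kcal/mol around the barrier at M06-2X/def2-TZVP with the class's median added, as in eight of ten or more of these steps. For this step the sum is 49.0 kcal/mol and the barrier at ωB97M-V/def2-TZVP 49.0 kcal/mol: 0.0 kcal/mol apart, within the allowance; with nothing added the two barriers lie 1.5 kcal/mol apart; this step is one of the 181 steps counted.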